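A six-membered ring holding a nitrogen-nitrogen double bond: the forecaster's first thought was of a ring that should shed dinitrogen. I keep the drawing in front of me: `CC[C@H:7]1[CH:1]=[CH:9][CH2:6][N:2]=[N:5]1>>CC/[CH:7]=[CH:1]\[CH:9]=[CH2:6].[N:2]#[N:5]`. I read off what is plain. The ring has six atoms: C7, C1, C9, C6, N2 and N5. C7 carries an ethyl group and one hydrogen. C6 is a methylene. C1 and C9 share the carbon-carbon double bond of the ring. N2 and N5 share the nitrogen-nitrogen double bond. Two bonds must break, C7-N5 and C6-N2. C1-C9 drops to a single bond. C7-C1 and C9-C6 each rise to a double bond. N2-N5 ends as the triple bond of dinitrogen. Two molecules leave the one ring: a diene and dinitrogen.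

Now the expectations, in the order the forecaster built them. The forecaster reasoned that the strong triple bond of dinitrogen should supply a very large driving force. It expected the step to be strongly exergonic. The forecaster expected the conjugation of the growing diene to help as well. The forecaster concluded that both features should keep the barrier down. The forecaster reasoned that so exergonic a step should have its transition state near the reactant. It expected an early transition state. The two ends of the ring should differ, in the forecaster's view. The forecaster pictured C7 as a secondary carbon and C6 as an unsubstituted methylene. The forecaster reasoned that the alkyl group should weaken C7-N5 slightly. It expected C7-N5 to be stretched further than C6-N2 at the transition state.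

I leave the forecast there and open the calculation.

The step drawn here, read from left to right, is a retro-Diels-Alder loss of dinitrogen from a 3,6-dihydropyridazine to a diene. The path has a single stage.

Geometry comes before anything else. I take the two carbon-nitrogen bonds one at a time. C7-N5 is the bond at the carbon with the ethyl group. The ring has a C7-N5 distance of 1.50 Å at the reactant end of the path, and the optimised saddle point has a C7-N5 distance of 1.82 Å at the transition state. The forecast of 2.25 Å for C7-N5 was 0.43 Å too long.

I commit to that and move to the methylene end. The ring has a C6-N2 distance of 1.50 Å at the reactant end of the path, and the saddle point has a C6-N2 distance of 1.88 Å at the transition state. At this methylene end, the forecast of 2.10 Å for C6-N2 was 0.22 Å too long. Side by side, C7-N5 at the transition state, 1.82 Å, is shorter than C6-N2, 1.88 Å. The forecast that C7-N5 would be stretched further than C6-N2 does not hold.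

Lengths alone are one view of the saddle point. I want the electrons too. Bond orders are Wiberg bond orders in the IAO basis and charges are IAO charges, at B3LYP-D3(BJ)/def2-SVP. The bond order of C7-N5 at the transition state, 0.58, and that of C6-N2, 0.56, are about the same. What does the nitrogen pair look like at that point? It carries an N2-N5 bond order of 2.37 at the transition state. And the four carbons? Along the chain I find a C7-C1 bond order of 1.25, a C9-C6 bond order of 1.30 and a C1-C9 bond order of 1.58.

Now the charges, atom by atom, at both points of the path. C7 has -0.04 e on C7 at the reactant end of the path and -0.06 e on C7 at the transition state. C6 has -0.19 e on C6 at the reactant end of the path and -0.23 e on C6 at the transition state. N5 has -0.10 e on N5 at the reactant end of the path and -0.07 e on N5 at the transition state.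

How far have the two breaking bonds come at the top of the path? C7-N5 stands at 39% of its change in bond order, and C6-N2 stands at 43% of its change in bond order. C6-N2 and C7-N5 are about equally far along at the transition state. The pair shows a synchronicity of 0.96 at the transition state. On average the two breaking bonds stand at 41% of their change in bond order at the transition state. The blind forecast that the transition state would be early does not hold: the transition state is central.

The geometry is settled, and I write it down as done. Energy remains. Energies are given in free energy (low modes after Grimme, 1 atm) at ωB97X-D/def2-TZVP//B3LYP-D3(BJ)/def2-SVP in the gas phase, unless something else is named, and a barrier is counted from the minimum at the reactant end of the path. For the step as drawn, the calculation gives a reaction energy in free energy (low modes after Grimme, 1 atm) between the minima at the two ends of the path at ωB97X-D/def2-TZVP//B3LYP-D3(BJ)/def2-SVP in the gas phase that comes to -41.0 kcal/mol. One question is still open: how high is the climb to the saddle point? On the geometries optimised at B3LYP-D3(BJ)/def2-SVP, the saddle point's and those of the minima on both sides, the barrier in free energy (low modes after Grimme, 1 atm) above the minimum at the reactant end of the path in the gas phase comes to 9.9 kcal/mol at B3LYP-D3(BJ)/def2-SVP, 9.2 kcal/mol at B3LYP/6-31G(d), 12.5 kcal/mol at M06-2X/6-311+G(d,p), 13.2 kcal/mol at M06-2X/6-31G(d) and 14.3 kcal/mol at ωB97X-D/def2-TZVP. The blind forecast of 23.0 kcal/mol for the barrier in free energy (low modes after Grimme, 1 atm) above the minimum at the reactant end of the path at ωB97X-D/def2-TZVP//B3LYP-D3(BJ)/def2-SVP in the gas phase was 8.7 kcal/mol too high.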